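`Fc1c(F)c(F)c([C@@H:6]2O[CH2:1][CH:9]=[CH:5]2)c(F)c1F`

Note to self: H6-C6 breaks, C1-H1 breaks, and H6-H1 forms. The reaction as drawn is `Fc1c(F)c(F)c([C@@H:6]2O[CH2:1][CH:9]=[CH:5]2)c(F)c1F>>Fc1c(F)c(F)c(-[c:6]2o[cH:1][cH:9][cH:5]2)c(F)c1F.[H][H]`. The step drawn here, read from left to right, is a loss of dihydrogen from a five-membered ring (a 1,4-elimination across the ring).

One molecule on the left, `Fc1c(F)c(F)c([C@H:6]2[CH:5]=[CH:9][CH2:1]O2)c(F)c1F`. Its five-membered ring holds one oxygen and four carbons. Going round it: the oxygen, C1, C9, C5, C6, and back to the oxygen. The one double bond of that ring joins C9 and C5, each of which carries one hydrogen. C1 and C6 are the two saturated ring carbons, and both are bonded to the oxygen. C1 is a methylene carbon: it carries H1 and a second hydrogen with no label. C6 is the stereocentre, and it carries H6 and a pentafluorophenyl group, a benzene ring with a fluorine on each of five carbons and its sixth carbon bonded to C6.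

Now the changes. H6-C6 breaks, C1-H1 breaks, and H6-H1 forms, so both departing hydrogens come from the two ring carbons next to the oxygen. Neither carbon-oxygen bond of the ring breaks as drawn, and the fluorinated ring is untouched. C6-C5 rises to a double bond and C9-C1 rises to a double bond, while C5-C9 drops to a single bond.

The right side holds two molecules, `Fc1c(F)c(F)c(-[c:6]2[cH:5][cH:9][cH:1]o2)c(F)c1F` and `[H][H]`. The new ring is a furan: C6 bears the pentafluorophenyl group and no hydrogen, and the stereocentre there is gone. C1 bears one hydrogen. All species on both sides are neutral as drawn.

Counted from the reactant at its lowest located minimum; in this class one molecule passes through the saddle point; all at B3LYP-D3(BJ)/def2-SVP in the gas phase, the geometries and harmonic frequencies too. The energy that vibrations keep at absolute zero, the zero-point energy, differs between starting point and saddle point: that difference is added. 51.7 kcal/mol in electronic energy, 46.8 kcal/mol with zero-point energy: a correction of -4.9 kcal/mol. In the 159 reactions counted for this class the median correction is -4.6 kcal/mol, four in five from -5.1 kcal/mol to -4.5 kcal/mol. What to try on a further reaction of the class: take off 4.6 kcal/mol, allow a margin of 0.5 kcal/mol; at least four cases in five stayed inside that. 51.7 kcal/mol less 4.6 kcal/mol leaves 47.1 kcal/mol; computed: 46.8 kcal/mol; the gap, 0.3 kcal/mol, lies inside the margin.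

How often such an estimate holds was counted on some computed cases of the class; for further cases it may hold less often.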